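`COC(=O)[N-:2]/[N+:3](C)=[N:7]/C.COC[C:5]#[CH:4]>>COC[C:5]1=[CH:4][N:2](C(=O)OC)[N:3](C)[N:7]1C`

`COC(=O)[N-:2]/[N+:3](C)=[N:7]/C.c1coc([C:5]#[CH:4])c1>>COC(=O)[N:2]1[N:3](C)[N:7](C)[C:5](c2ccco2)=[CH:4]1`

Taken from left to right as drawn, the one reaction is a 1,3-dipolar cycloaddition of an azimine to an alkyne and so is the other.

One change separates the two drawings: the group on C5 is methoxymethyl in the methoxymethyl member and 2-furyl in the 2-furyl member. Left-hand side of each: two separate molecules. One is the same azimine in both members, an open chain of three nitrogens. N7 has a methyl group and is double-bonded to N3; N3 has a methyl group and the formal positive charge and is single-bonded to N2; N2 has the formal negative charge and a methyl ester group. The other molecule is a terminal alkyne, C5 triple-bonded to C4, with the hydrogen on C4. Right-hand side of each: one neutral molecule, built on a five-membered ring of N2, N3, N7, C5 and C4.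

Same bond changes in both members. Two bonds form: N7-C5 and N2-C4. No bond breaks as drawn. N7-N3 drops to a single bond, C5-C4 drops to a double bond, and the formal charges on N3 and N2 are gone.

The changed group stands directly on C5 on both sides, so it sits on an atom whose bonds change: on the left at the substituted end of the alkyne, on the right on the ring carbon bonded to N7 and double-bonded to C4. The methoxymethyl group joins C5 through its methylene carbon, with the ether oxygen bonded to that carbon; the 2-furyl group joins C5 through the ring carbon next to the furan oxygen.

Both reaction energies are defined alike: the difference between the separate, relaxed molecules of the two sides, with the left-hand side subtracted; reaction energies are ranked with their signs, the more negative being the lower, and not ranked at 1.0 kcal/mol or less apart; what is compared throughout is the electronic reaction energy in the gas phase; the structures of reactants and products were optimised once, at B3LYP-D3(BJ)/def2-SVP, and both levels use them.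

At M06-2X/def2-TZVP the reaction energy of the methoxymethyl member is -62.4 kcal/mol and that of the 2-furyl member -63.8 kcal/mol; the difference comes to 1.4 kcal/mol, and the lower value belongs to the 2-furyl member.

The methoxymethyl member's reaction energy at ωB97M-V/def2-TZVP amounts to -64.3 kcal/mol, the 2-furyl member's to -65.3 kcal/mol: too close to call, the difference being 1.0 kcal/mol.

Subtracting the methoxymethyl member's reaction energy from the 2-furyl member's gives the energy of a formal exchange: the 2-furyl member's reaction forwards, the methoxymethyl member's backwards.

The methoxymethyl member's reaction energy shifts by -1.9 kcal/mol between M06-2X/def2-TZVP and ωB97M-V/def2-TZVP; the 2-furyl member's shifts by -1.5 kcal/mol; the difference reads -1.4 kcal/mol at M06-2X/def2-TZVP and -1.0 kcal/mol at ωB97M-V/def2-TZVP and so changes by 0.4 kcal/mol.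

The count for this class covers 570 pairs built from 377 reactions: one reaction energy shifts by 2.8 kcal/mol and a pair's difference by 0.3 kcal/mol (median sizes); in eight pairs out of ten the difference changes by 0.7 kcal/mol at most; a lower member can be named at M06-2X/def2-TZVP in 473 pairs: at ωB97M-V/def2-TZVP the same member is lower in 444, the other in none, and the call is too close in 29; that count includes this pair.

On a further pair from this class, estimate the difference at ωB97M-V/def2-TZVP by the one at M06-2X/def2-TZVP; eight times out of ten the two lie within 0.7 kcal/mol; in 444 of the 473 ranked pairs the lower member stays the same; single reaction energies are shifted at least twice as much, 2.8 kcal/mol against 0.3 kcal/mol in the median; the counts compare one setting with the other and give no verdict on either level.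

Held against that rule, this pair's difference changes by 0.4 kcal/mol, within the rule's 0.7 kcal/mol; the ranking that can be given at M06-2X/def2-TZVP, with the 2-furyl member lower, is too close to call at ωB97M-V/def2-TZVP.

How often such an estimate holds was counted on some computed cases of the class; for further cases it may hold less often.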